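Question: which bonds change in the step `CO/[CH:1]=[CH:2]/[CH:8]=[CH2:3].C[C:7](C1CC1)=[S:4]>>CO[C@H:1]1[CH:2]=[CH:8][CH2:3][S:4][C@:7]1(C)C1CC1`, and how is its barrier corrected, with what margin for a further step of its class? In the diene, a methoxy group sits on C1, at one end of the chain C1, C2, C8, C3; the other end, C3, is a methylene end, and the inner carbons C2 and C8 carry one hydrogen each. In the thiocarbonyl compound, C7 bears a methyl group and a cyclopropyl group, and its double bond runs to S4. As drawn, from left to right, this step is a hetero-Diels-Alder reaction of a diene with a thiocarbonyl compound. Two bonds form: C1-C7 joins the methoxy-bearing carbon to the thiocarbonyl carbon, and C3-S4 joins the methylene end to the sulfur atom. C1-C2 drops to a single bond, and so does C8-C3. C7-S4 drops to a single bond as well. C2-C8 rises to a double bond. The product has a new ring that contains sulfur. In it, C1 bears the methoxy group and one hydrogen, C7 bears the methyl and cyclopropyl groups, and both are stereocentres as drawn. C3 is now a ring methylene bonded to S4, and S4 has the two carbon neighbours C3 and C7. In this class two molecules meet at the saddle point; level, geometries and harmonic frequencies: B3LYP-D3(BJ)/def2-SVP; ideal gases, 298.15 K, 1 atm each; barriers count from the separated molecules. A free energy of activation holds more than the electronic barrier: the changes in zero-point energy and thermal enthalpy, and the entropy change times minus the temperature. This step's barrier goes from 9.7 kcal/mol in electronic energy to 25.3 kcal/mol in free energy: by +15.6 kcal/mol. Two molecules become one unit at the saddle point, so free motion turns into vibration: the entropy term alone comes to +14.8 kcal/mol. In the 148 steps counted for this class the median correction is +14.7 kcal/mol, four in five from +13.8 kcal/mol to +15.8 kcal/mol; this step's correction lies inside that range. For a further step of the class: its electronic barrier plus 14.7 kcal/mol, margin 1.1 kcal/mol: enough in at least four of five counted steps. On this step the rule predicts 24.4 kcal/mol, the calculation finds 25.3 kcal/mol, 0.9 kcal/mol away, inside the margin.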